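Which groups sit on the reacting atoms? You can read them off the reaction as drawn: `[CH:4]#[N+:9][NH-:1].CCOC(=O)/[CH:2]=[CH:8]/C>>CCOC(=O)[C@@H:2]1[NH:1][N:9]=[CH:4][C@H:8]1C`. As drawn, from left to right, this step is a 1,3-dipolar cycloaddition of a nitrile imine to an alkene. Take the left side. The first molecule, `[CH:4]#[N+:9][NH-:1]`, is a chain of three atoms: C4 carries one hydrogen and a triple bond to N9, N9 carries the formal positive charge, and N1 carries one hydrogen and the formal negative charge. The second molecule, `CCOC(=O)/[CH:2]=[CH:8]/C`, has its double bond between C2 and C8. What does each end of that bond carry? C2 bears the ethyl ester group and one hydrogen, and C8 bears a methyl group and one hydrogen. Now the right side: `CCOC(=O)[C@@H:2]1[NH:1][N:9]=[CH:4][C@H:8]1C` is one five-membered ring, running through C2, N1, N9, C4 and C8, with no formal charges. Which bonds are new? C4-C8 forms, and N1-C2 forms. Is any link lost? No pair of atoms bonded on the left stands apart on the right. C8-C2 drops to a single bond, and C4-N9 is drawn double on the right, where the left has it triple. C2 and C8 are each drawn with a defined configuration in the ring. Reaction energies are differences between the separate, relaxed molecules of the two sides; electronic energies in the gas phase are used throughout; one set of geometries, optimised at B3LYP-D3(BJ)/def2-SVP, serves both levels. At B3LYP/def2-SVP this step's reaction energy is -53.0 kcal/mol; at B3LYP-D3(BJ)/def2-SVP it is -59.5 kcal/mol; the shift is -6.5 kcal/mol. Among the 323 steps counted for this class, the median shift is -7.1 kcal/mol, with eight of ten between -9.2 kcal/mol and -5.6 kcal/mol; this step, one of those counted, lies inside that span. As to a further step of the class, the estimate of the reaction energy at B3LYP-D3(BJ)/def2-SVP is the value at B3LYP/def2-SVP less 7.1 kcal/mol, give or take 2.1 kcal/mol, as far as that span reaches from the median; that margin is on the change of level alone. Worked on this step, -53.0 kcal/mol less 7.1 kcal/mol makes -60.1 kcal/mol, where B3LYP-D3(BJ)/def2-SVP gives -59.5 kcal/mol, a gap of 0.6 kcal/mol, inside the margin.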